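In `CO[C:3]([O:6][CH2:9][C:7](OC(C)(C)C)=[CH2:4])=[S:2]>>CO[C:3](=[O:6])[S:2][CH2:4][C:7](OC(C)(C)C)=[CH2:9]`, the thiocarbonyl carbon C3 of the reactant bears a methoxy group, a double bond to sulfur S2 and a single bond to oxygen O6. O6 carries the allyl part of the molecule: the methylene carbon C9, then the middle carbon C7, then the terminal methylene carbon C4, with C7 and C4 joined by a double bond. C7 bears a tert-butoxy group, the one substituent on the allyl part. The six atoms S2, C3, O6, C9, C7 and C4 make up the chair-shaped ring of the saddle point. In one step as drawn, the new bond S2-C4 forms and O6-C9 breaks. S2-C3 drops to a single bond and C3-O6 rises to a double bond, which leaves C3 as a carbonyl carbon bonded to sulfur. C7-C4 drops to a single bond and C9-C7 rises to a double bond, which leaves C9 as the terminal methylene and C4 as a methylene on sulfur.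

33 reactions that we have computed ourselves make up a card (the numbers of one class's reactions, counted together) of this reaction's class: each is, as drawn, a [3,3] rearrangement of an O-allylic thiono compound to the S-allylic thiolo compound, drawn as one step; all of them start from an O-allyl O-methyl thionocarbonate with a group on the middle carbon of the allyl part; of each the card counts the path that passes through a chair-shaped saddle point. Electronic energies throughout, at ωB97M-V/def2-TZVP//B3LYP-D3(BJ)/def2-SVP in the gas phase; barriers are measured from the minimum at the reactant end of the path. The card's barriers: median 29.0 kcal/mol; eight in ten from 27.4 kcal/mol to 32.7 kcal/mol. On its own members, one left out at a time, the card's estimate errs by 1.6 kcal/mol on the mean and stays within two kcal/mol for 73% of them. The estimate for this reaction is 28.9 kcal/mol: the median of the members beside it. This reaction's barrier from the calculation itself is 33.4 kcal/mol. The range of eight in ten of the card's barriers has this one over its upper end. The estimate missed by 4.5 kcal/mol, too low; that is larger than the card's mean error of 1.6 kcal/mol. At the saddle point, eight of ten of the card's reactions show S2-C4 at 2.55 Å to 2.64 Å; estimate 2.60 Å, calculation 2.61 Å; eight of ten of the card's reactions show O6-C9 at 1.88 Å to 1.95 Å; estimate 1.92 Å, calculation 1.98 Å.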